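A: The bonds to make and break stand in this drawing, `C/[N:1]=[CH:3]/[O:9][c:2]1ccc(-c2ccccc2)cn1>>C[N:1]([CH:3]=[O:9])[c:2]1ccc(-c2ccccc2)cn1`: C2-N1 forms and C2-O9 breaks. As drawn, from left to right, this step is a Chapman rearrangement.

B: What links those two ends in the reactant?

A: C2 carries O9, O9 carries C3, and C3 is double-bonded to N1, which bears the methyl group. In the product, N1 is bonded to C2, C3 and the methyl carbon. O9-C3 rises to a double bond and C3-N1 drops to a single bond.

B: Where do the structures come from?

A: The saddle point and the minima on both sides were optimised at B3LYP-D3(BJ)/def2-SVP in gas phase. Every other level here is a single point on those structures.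

B: Then two things are open. How high is the barrier at each level, and how far does each number differ from the one at the geometry's own level?

A: To fix the terms, unless something else is named, an energy here is an electronic energy at B3LYP-D3(BJ)/def2-SVP in the gas phase, and a barrier is counted from the reactant at its lowest located minimum. The calculation finds a barrier of 39.9 kcal/mol in electronic energy above the reactant at its lowest located minimum at B3LYP-D3(BJ)/def2-SVP in the gas phase. For the whole step it has a reaction energy of -24.1 kcal/mol in electronic energy between the separate, relaxed molecules of the two sides at B3LYP-D3(BJ)/def2-SVP in the gas phase.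

B: What does B3LYP/6-31G(d) give?

A: This step has a barrier of 40.6 kcal/mol in electronic energy above the reactant at its lowest located minimum at B3LYP/6-31G(d)//B3LYP-D3(BJ)/def2-SVP in the gas phase. Its two sides are linked by a reaction energy of -20.7 kcal/mol in electronic energy between the separate, relaxed molecules of the two sides at B3LYP/6-31G(d)//B3LYP-D3(BJ)/def2-SVP in the gas phase. In electronic energy in the gas phase, the change from B3LYP-D3(BJ)/def2-SVP to B3LYP/6-31G(d)//B3LYP-D3(BJ)/def2-SVP moves the barrier, counted from the reactant at its lowest located minimum, by 0.7 kcal/mol, which counts as about the same.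

B: Keep the basis set and turn to B3LYP-D3(BJ)/6-31G(d). What comes out?

A: Here the step shows a barrier of 40.2 kcal/mol in electronic energy above the reactant at its lowest located minimum at B3LYP-D3(BJ)/6-31G(d)//B3LYP-D3(BJ)/def2-SVP in the gas phase. Next comes a reaction energy of -22.3 kcal/mol in electronic energy between the separate, relaxed molecules of the two sides at B3LYP-D3(BJ)/6-31G(d)//B3LYP-D3(BJ)/def2-SVP in the gas phase. In electronic energy in the gas phase, the change from B3LYP-D3(BJ)/def2-SVP to B3LYP-D3(BJ)/6-31G(d)//B3LYP-D3(BJ)/def2-SVP moves the barrier, counted from the reactant at its lowest located minimum, by 0.3 kcal/mol, which counts as about the same.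

B: Now keep that functional and change the basis set: what does B3LYP-D3(BJ)/def2-TZVP give?

A: The step has a barrier of 39.3 kcal/mol in electronic energy above the reactant at its lowest located minimum at B3LYP-D3(BJ)/def2-TZVP//B3LYP-D3(BJ)/def2-SVP in the gas phase. Beside it stands a reaction energy of -22.6 kcal/mol in electronic energy between the separate, relaxed molecules of the two sides at B3LYP-D3(BJ)/def2-TZVP//B3LYP-D3(BJ)/def2-SVP in the gas phase. In electronic energy in the gas phase, the change from B3LYP-D3(BJ)/def2-SVP to B3LYP-D3(BJ)/def2-TZVP//B3LYP-D3(BJ)/def2-SVP moves the barrier, counted from the reactant at its lowest located minimum, by 0.7 kcal/mol, which counts as about the same.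

B: And with another functional, M06-2X/def2-TZVP?

A: The rearrangement shows a barrier of 42.8 kcal/mol in electronic energy above the reactant at its lowest located minimum at M06-2X/def2-TZVP//B3LYP-D3(BJ)/def2-SVP in the gas phase. Its two sides are linked by a reaction energy of -21.7 kcal/mol in electronic energy between the separate, relaxed molecules of the two sides at M06-2X/def2-TZVP//B3LYP-D3(BJ)/def2-SVP in the gas phase. In electronic energy in the gas phase, the change from B3LYP-D3(BJ)/def2-SVP to M06-2X/def2-TZVP//B3LYP-D3(BJ)/def2-SVP raises the barrier, counted from the reactant at its lowest located minimum, by 2.8 kcal/mol.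

B: What remains is ωB97X-D/6-311+G(d,p). What does it give?

A: The step has a barrier of 39.8 kcal/mol in electronic energy above the reactant at its lowest located minimum at ωB97X-D/6-311+G(d,p)//B3LYP-D3(BJ)/def2-SVP in the gas phase. Beside it stands a reaction energy of -24.5 kcal/mol in electronic energy between the separate, relaxed molecules of the two sides at ωB97X-D/6-311+G(d,p)//B3LYP-D3(BJ)/def2-SVP in the gas phase. In electronic energy in the gas phase, the change from B3LYP-D3(BJ)/def2-SVP to ωB97X-D/6-311+G(d,p)//B3LYP-D3(BJ)/def2-SVP moves the barrier, counted from the reactant at its lowest located minimum, by 0.1 kcal/mol, which counts as about the same.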